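Same in both reactions: a six-membered carbon ring bridged by one oxygen and one carbonyl carbon, with a trifluoromethyl group on one bridgehead. The trifluoromethyl member starts from `O=[C:10]1[O:1][C@@H:4]2[CH:2]=[CH:8][C@@:7]1(C(F)(F)F)[C:6](C(F)(F)F)=[CH:3]2`, the dimethoxyboryl member from `COB(OC)[C:6]1=[CH:3][C@H:4]2[O:1][C:10](=O)[C@:7]1(C(F)(F)F)[CH:8]=[CH:2]2`. Reading the labels: C7 and C4 are the bridgeheads, C10 is the carbonyl carbon bonded to C7, and O1 links C10 to C4. C7 carries the trifluoromethyl group that both reactants share, and C4 carries a hydrogen. As drawn, the ring double bonds are C8-C2 and C6-C3.

Both reactions follow one drawn change. For the first member it is `O=[C:10]1[O:1][C@@H:4]2[CH:2]=[CH:8][C@@:7]1(C(F)(F)F)[C:6](C(F)(F)F)=[CH:3]2>>O=[C:10]=[O:1].FC(F)(F)[c:7]1[cH:8][cH:2][cH:4][cH:3][c:6]1C(F)(F)F`, and for the second it is `COB(OC)[C:6]1=[CH:3][C@H:4]2[O:1][C:10](=O)[C@:7]1(C(F)(F)F)[CH:8]=[CH:2]2>>O=[C:10]=[O:1].COB(OC)[c:6]1[c:7](C(F)(F)F)[cH:8][cH:2][cH:4][cH:3]1`. C7-C10 breaks and C4-O1 breaks, which releases the whole bridge as carbon dioxide, `O=[C:10]=[O:1]`. O1-C10 rises to a double bond in that molecule, and the remaining carbon ring ends up as a benzene ring.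

The change sits on C6: a trifluoromethyl group in one member, a dimethoxyboryl group in the other. C6 keeps all its drawn sigma bonds, and it is bonded directly to C7, one end of a breaking bond. C3 lies between C6 and the other bridgehead, C4. The varied group therefore stands next to a reacting atom, one atom further from the second one.

Open questions for later me: how high is the barrier with each group? How far has each breaking bond come at each transition state? How evenly do the two bonds change? Where does each step end?

Convention for these notes: barriers are counted from the reactant at its lowest located minimum; unless something else is named they are given in electronic energy, in the gas phase, at ωB97M-V/def2-TZVP//B3LYP-D3(BJ)/def2-SVP. With that in place, the calculation says that going from the trifluoromethyl member to the dimethoxyboryl member lowers the barrier in electronic energy above the reactant at its lowest located minimum at ωB97M-V/def2-TZVP//B3LYP-D3(BJ)/def2-SVP in the gas phase by 1.2 kcal/mol, from 20.0 kcal/mol to 18.8 kcal/mol.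

Now the two transition states. For all talk of bond change below, by bond order is meant the Wiberg bond order in the IAO basis, at B3LYP-D3(BJ)/def2-SVP. The group stands on C6, beside C7. The bond to ask about is C7-C10. C7-C10 has covered 34% of the way to its product bond order at the transition state of the trifluoromethyl member, and C7-C10 has covered 29% of the way to its product bond order at the transition state of the dimethoxyboryl member.

Then C4-O1, at the other end of the bridge, and the mean over both breaking bonds. The two members are about the same in the mean share of their change in bond order that the two breaking bonds have made and the share of its change in bond order that C4-O1 has made, all at the transition state.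

Which bond is further along in the dimethoxyboryl member? At the transition state of the dimethoxyboryl member, C7-C10 is less advanced than C4-O1.

How evenly do the two breaking bonds move? In the calculation, the synchronicity at the transition state of the trifluoromethyl member, 0.83, is larger than that at the transition state of the dimethoxyboryl member, 0.73.

Where does each step end, once the carbon dioxide and the benzene ring have separated? The reaction energy in electronic energy between the separate, relaxed molecules of the two sides at ωB97M-V/def2-TZVP//B3LYP-D3(BJ)/def2-SVP in the gas phase for the dimethoxyboryl member, -44.3 kcal/mol, is higher than that for the trifluoromethyl member, -47.0 kcal/mol.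

For the barriers at the geometry's own level, the barrier in electronic energy above the reactant at its lowest located minimum at B3LYP-D3(BJ)/def2-SVP in the gas phase for the dimethoxyboryl member, 13.7 kcal/mol, is lower than that for the trifluoromethyl member, 15.0 kcal/mol.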